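What has to happen for `COC(=O)[C:3]([C:5](C1CCCC1)=[CH2:8])=[N+:2]=[N-:1]>>COC(=O)[C:3]1=[C:5](C2CCCC2)[CH2:8][N:1]=[N:2]1` to go, and how high is the barrier?

Start with the bonds. C8-N1 is the new bond, and it is the one bond that forms. C5-C3 rises to a double bond, and C8-C5 and C3-N2 drop to single bonds. N2-N1 is drawn as a double bond on both sides of the arrow. No bond breaks outright: every pair of atoms joined in the reactant is still joined in the product.

Now read the reactant slowly, atom by atom. A methyl ester group stands on C3. C3 also carries the diazo group, with N2 as the inner nitrogen and N1 as the terminal one; N2 holds the formal plus charge and N1 the formal minus. The third neighbour of C3 is C5, which bears a cyclopentyl group and a double bond to the methylene end C8. Trace the chain with your finger: N1, N2, C3, C5, C8. Its two ends are the terminal nitrogen and the methylene carbon. Join those two atoms and the chain becomes a ring of five atoms.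

Then check the product against that. C3 and C5 share one double bond of the ring, and N1 and N2 share the other. C8 now sits between C5 and N1 as a ring methylene that keeps its two hydrogens. The ester group stays on C3 and the cyclopentyl group stays on C5, and the formal charges are gone. The calculation treats all of this as one step, with one saddle point between two minima.

So how high is that saddle point?

Each number in a solvent rests on single points at the gas-phase geometries, in electronic energy at B3LYP-D3(BJ)/def2-SVP, and is set against the gas phase; the barrier is counted from the minimum at the reactant end of the path; up to 0.5 kcal/mol counts as about the same. For this ring closure the calculation finds a barrier of 24.9 kcal/mol in the gas phase. With the conductor-like model, acetonitrile lowers the barrier by 1.0 kcal/mol; toluene lowers it by 0.5 kcal/mol: the second counts as about the same as in the gas phase. With SMD, acetonitrile lowers the barrier by 1.7 kcal/mol; toluene lowers it by 1.0 kcal/mol. The two continuum models part most for acetonitrile: SMD gives a barrier 0.7 kcal/mol lower than the conductor-like model. The charges are IAO charges. The labelled atoms are, as drawn, N1 and N2 of the diazo group, C3 with the ester group, C5 with the cyclopentyl group and the methylene end C8; at them C8-N1 forms, C5-C3 rises to a double bond, C8-C5 and C3-N2 drop to single bonds, and N2-N1 is drawn double on both sides. The labelled atoms bear 0.19 e less charge, whatever its sign, at the transition state than at the reactant end of the path. Take 100 steps computed alike whose labelled atoms bear over 0.10 e less charge, signs aside, at the transition state: acetonitrile in the conductor-like model lowers the barrier in 31 of them, leaves it about the same in 36 and raises it in 33; this step is among the 31 with the lower barrier; in SMD acetonitrile lowers this step's barrier.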